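On seeing `CC(=O)[C:3]#[N+:1][N-:6]C.CCO[C:5]#[CH:2]>>CCO[c:5]1[c:3](C(C)=O)[n:1][n:6](C)[cH:2]1` the forecaster thought of how the ends of the two molecules would pair up.

The step drawn here, read from left to right, is a 1,3-dipolar cycloaddition of a nitrile imine to an alkyne.

Partner A is `C[N-:6][N+:1]#[C:3]C(C)=O`, which bears N1, C3 and N6, and partner B is `[CH:2]#[C:5]OCC`, which bears C2 and C5. The product `CCO[c:5]1[cH:2][n:6](C)[n:1][c:3]1C(C)=O` has a five-membered ring. Two bonds form on the way to it, C3-C5 and N6-C2.

How high should the barrier be? The forecaster reasoned that the acetyl group would deplete C3 and leave N6 as the nucleophilic end of the dipole. It argued that the oxygen should make C2 the electron-rich end of the alkyne and C5 the electron-poor end. The forecaster concluded that N6 would then meet a nucleophilic partner in C2, and that this imperfect match should push the barrier up somewhat. It thought that conjugation with the acetyl group would also stabilize the dipole slightly. The forecaster judged that a nitrile imine would stay reactive despite all this. It assumed that bringing two molecules together would cost entropy, and that this loss should enter the free-energy barrier.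

What should the saddle point look like? The forecaster expected C3-C5 to be the shorter of the two forming bonds, with N6-C2 somewhat longer. It reasoned that carbon-carbon bonds should form sooner than carbon-nitrogen bonds in this kind of ring closure. It also reasoned that the ethoxy group would make C5 the natural acceptor of the dipole carbon. The forecaster concluded that an exothermic ring formation should put the transition state early, with both forming bonds still long.

So how high is the climb? Energies are given in free energy (harmonic, 1 atm) at ωB97M-V/def2-TZVP//B3LYP-D3(BJ)/def2-SVP in the gas phase and a barrier is counted from the separated molecules, unless something else is named. The cost of reaching the saddle point comes in three terms, two for distortion and one for the contact between the partners. The 10.6 kcal/mol of electronic energy to distort partner A, the 7.3 kcal/mol of electronic energy to distort partner B and the electronic interaction energy of -12.3 kcal/mol between them add up to the barrier of 5.6 kcal/mol in electronic energy above the separated molecules at B3LYP-D3(BJ)/def2-SVP in the gas phase. The electronic distortion energy of partner B at B3LYP-D3(BJ)/def2-SVP in the gas phase, 7.3 kcal/mol, is smaller than that of partner A, 10.6 kcal/mol. Next comes the free-energy climb. Keeping the structures of the saddle point and of the minima on both sides as B3LYP-D3(BJ)/def2-SVP gave them, the barrier in free energy (harmonic, 1 atm) above the separated molecules in the gas phase is 19.1 kcal/mol at B3LYP-D3(BJ)/def2-SVP, 23.3 kcal/mol at M06-2X/6-311+G(d,p), 23.6 kcal/mol at ωB97X-D/6-311+G(d,p), 25.3 kcal/mol at ωB97X-D/def2-TZVP and 23.0 kcal/mol at ωB97M-V/def2-TZVP. The blind forecast of 24.0 kcal/mol for the barrier in free energy (harmonic, 1 atm) above the separated molecules at ωB97M-V/def2-TZVP//B3LYP-D3(BJ)/def2-SVP in the gas phase came out 1.0 kcal/mol too high, which counts as a hit.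

And what lies at the far end? The step as a whole comes with a -96.5 kcal/mol reaction energy between the separate, relaxed molecules of the two sides, in free energy (harmonic, 1 atm) at ωB97M-V/def2-TZVP//B3LYP-D3(BJ)/def2-SVP in the gas phase.

Where do the atoms stand at the saddle point? The optimised structure has a single imaginary frequency of 353i cm-1 and a C3-C5 distance of 2.29 Å at the transition state. The forecast of 2.25 Å for C3-C5 came out 0.04 Å too short, which counts as a hit. At the nitrogen end of the dipole, the same structure has an N6-C2 distance of 2.46 Å. The forecast of 2.45 Å for N6-C2 came out 0.01 Å too short, which counts as a hit. On the product side the two bonds reach a C3-C5 distance of 1.43 Å at the product end of the path and an N6-C2 distance of 1.37 Å.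

How far have the bonds come by then? By bond order is meant the Wiberg bond order in the IAO basis, by charge the IAO charge, at B3LYP-D3(BJ)/def2-SVP. The new bonds carry a bond order of 0.23 for C3-C5 at the transition state and a bond order of 0.18 for N6-C2. The old multiple bonds carry a bond order of 2.02 for C3-N1 and a bond order of 2.52 for C5-C2. Between the two molecules, partner A has given up 0.06 e of charge at the transition state, and partner B has taken up 0.06 e of charge at the transition state. On the progress of each new bond, C3-C5 stands at 18% of its change in bond order at the transition state, and N6-C2 stands at 14% of its change in bond order. The two forming bonds have made 16% of their change in bond order on average. The blind forecast that the transition state would be early holds: the saddle point is early.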